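What sits on the reacting atoms, before anything moves? In `C/[N+:9]([O-:1])=[CH:2]/C1CC1`, C2 is doubly bonded to N9 and carries a cyclopropyl group and a hydrogen. N9 carries a methyl group and the formal positive charge, and O1 carries the formal negative charge. In `COCC[C:3]#[CH:8]`, the triple bond joins C3, which bears a methoxyethyl chain, to C8, which bears a hydrogen and nothing else.

Two bonds must form on either path, and the open question is which ends meet. The substituted carbon at carbon path is drawn as `C/[N+:9]([O-:1])=[CH:2]/C1CC1.COCC[C:3]#[CH:8]>>COCC[C:3]1=[CH:8][O:1][N:9](C)[C@@H:2]1C1CC1`. There C2-C3 forms and O1-C8 forms, and the product is `COCCC1=CON(C)[C@@H]1C1CC1`. The substituted carbon at oxygen path is drawn as `C/[N+:9]([O-:1])=[CH:2]/C1CC1.COCC[C:3]#[CH:8]>>COCC[C:3]1=[CH:8][C@@H:2](C2CC2)[N:9](C)[O:1]1`. There C2-C8 forms and O1-C3 forms, and the product is `COCCC1=C[C@@H](C2CC2)N(C)O1`. On either path the reacting atoms form a ring of five atoms at the transition state.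

What could tell the two apart, from the structures alone? The forecaster reasoned that the two ends of the triple bond would differ only weakly in electronic terms. It reasoned that C2, with its cyclopropyl group, would meet the bare C8 with more comfort than the chain-bearing C3. It expected the small O1 to take C3 in that arrangement. The forecaster thought that orbital effects would point the same way. The forecaster expected that the path with O1 on C3 would have the lower barrier. The forecaster judged that the weak electronic bias would limit the gap between the two barriers.

Here the level is ωB97M-V/def2-TZVP//B3LYP-D3(BJ)/def2-SVP in the gas phase, energies are told in electronic energy and a barrier is measured from the separated molecules, save where something else is named. On the order of the two barriers, the blind forecast that the substituted carbon at oxygen path would have the lower barrier holds: the barrier in electronic energy above the separated molecules at ωB97M-V/def2-TZVP//B3LYP-D3(BJ)/def2-SVP in the gas phase on the substituted carbon at carbon path, 16.9 kcal/mol, is higher than that on the substituted carbon at oxygen path, 14.9 kcal/mol. The blind forecast of 2.0 kcal/mol for the gap by which the substituted carbon at oxygen path would lie below the other, both barriers taken in electronic energy above the separated molecules at ωB97M-V/def2-TZVP//B3LYP-D3(BJ)/def2-SVP in the gas phase, came out exactly right, which counts as a hit.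

The barriers leave the shape of the saddle points open, and a sceptic wants to see those next. What do the two structures look like? One saddle point has lengths of 2.21 Å for C2-C3 and 2.07 Å for O1-C8 at the transition state of the substituted carbon at carbon path, and the other has lengths of 2.19 Å for C2-C8 and 2.14 Å for O1-C3 at the transition state of the substituted carbon at oxygen path.

Which path does the comparison of computed barriers single out? The substituted carbon at oxygen path is favoured over the substituted carbon at carbon path, of the paths computed: the barrier in electronic energy above the separated molecules at ωB97M-V/def2-TZVP//B3LYP-D3(BJ)/def2-SVP in the gas phase of the substituted carbon at oxygen path lies 2.0 kcal/mol below that of the substituted carbon at carbon path.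

Where might that gap come from? Lengths alone cannot say how much of each bond exists, and a second measure is needed beside them. By bond order is meant the Wiberg bond order in the IAO basis, at B3LYP-D3(BJ)/def2-SVP. With that measure, the mean share of their change in bond order that the two forming bonds have made at the transition state of the substituted carbon at carbon path, 32%, and that at the transition state of the substituted carbon at oxygen path, 31%, are about the same. And where on the path do the saddle points stand? In the calculation, the transition state is early in both paths.

How evenly do the two new bonds share the work? At the transition state of the substituted carbon at carbon path, C2-C3 and O1-C8 are about equally far along, with a synchronicity of 0.96 at the transition state of the substituted carbon at carbon path. The other saddle point has a synchronicity of 0.91 at the transition state of the substituted carbon at oxygen path.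

The products remain to be weighed. Computed from the relaxed molecules, the reaction energy in electronic energy between the separate, relaxed molecules of the two sides at ωB97M-V/def2-TZVP//B3LYP-D3(BJ)/def2-SVP in the gas phase on the substituted carbon at carbon path, -47.6 kcal/mol, is higher than that on the substituted carbon at oxygen path, -50.0 kcal/mol.

A last question concerns the method that supplied the geometries: does it give the same ordering of the two paths? For that method, the barrier in electronic energy above the separated molecules at B3LYP-D3(BJ)/def2-SVP in the gas phase on the substituted carbon at carbon path, 11.3 kcal/mol, is higher than that on the substituted carbon at oxygen path, 10.0 kcal/mol.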